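Two bonds have to be made in `C1CC1[C:4]([CH:1]=[CH2:2])=[CH2:3].FC(F)[CH:9]=[O:6]>>FC(F)[C@H:9]1[CH2:2][CH:1]=[C:4](C2CC2)[CH2:3][O:6]1`: C2-C9 forms and C3-O6 forms. The drawn structures also require changes within both partners: C9-O6 drops to a single bond, C2-C1 drops to a single bond, C4-C3 drops to a single bond, and C1-C4 rises to a double bond. The product `FC(F)[C@H:9]1[CH2:2][CH:1]=[C:4](C2CC2)[CH2:3][O:6]1` is a six-membered ring of O6, C9, C2, C1, C4 and C3, with the cyclopropyl group on C4 and the difluoromethyl group on C9. As drawn, from left to right, this step is a hetero-Diels-Alder reaction of a diene with a heterodienophile. At the transition state the reacting atoms form a ring of six atoms, and the shape is endo, with the difluoromethyl group as the reference group.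

How high does this saddle point lie, and what becomes of that figure as one kind of energy gives way to the next? Any answer needs a stated convention: the level is ωB97M-V/def2-TZVP//B3LYP-D3(BJ)/def2-SVP in the gas phase, the energies are given in electronic energy and a barrier is counted from the separated molecules, unless something else is named. The calculation places the bare electronic saddle point at a barrier of 19.7 kcal/mol above the separated molecules, in electronic energy at ωB97M-V/def2-TZVP//B3LYP-D3(BJ)/def2-SVP in the gas phase.

The first correction yields a barrier of 21.6 kcal/mol above the separated molecules, in electronic energy with zero-point energy at ωB97M-V/def2-TZVP//B3LYP-D3(BJ)/def2-SVP in the gas phase. Enthalpy is the next kind to consider. The enthalpy of activation is the enthalpy difference between the transition state and the separated molecules, with zero-point and thermal terms included. For this step, the review can quote a barrier of 20.6 kcal/mol above the separated molecules, in enthalpy at ωB97M-V/def2-TZVP//B3LYP-D3(BJ)/def2-SVP in the gas phase. Going from electronic energy to enthalpy at B3LYP-D3(BJ)/def2-SVP in the gas phase moves the barrier, counted from the separated molecules, by 0.9 kcal/mol: the two values count as about the same.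

Free energy comes next, with a barrier of 34.9 kcal/mol above the separated molecules, in free energy (harmonic, 1 atm) at ωB97M-V/def2-TZVP//B3LYP-D3(BJ)/def2-SVP in the gas phase. Going from electronic energy to free energy (harmonic, 1 atm) at B3LYP-D3(BJ)/def2-SVP in the gas phase raises the barrier, counted from the separated molecules, by 15.2 kcal/mol. A separate treatment of the low modes leads to a barrier of 35.6 kcal/mol above the separated molecules, in free energy (low modes after Grimme, 1 atm) at ωB97M-V/def2-TZVP//B3LYP-D3(BJ)/def2-SVP in the gas phase.

The standard state is the remaining setting. Changing it yields a barrier of 33.0 kcal/mol above the separated molecules, in free energy (harmonic, 1 M) at ωB97M-V/def2-TZVP//B3LYP-D3(BJ)/def2-SVP in the gas phase. The same change, applied to the low-mode treatment, yields a barrier of 33.7 kcal/mol above the separated molecules, in free energy (low modes after Grimme, 1 M) at ωB97M-V/def2-TZVP//B3LYP-D3(BJ)/def2-SVP in the gas phase.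

Where does the step lead? The step has a reaction energy that comes to -27.5 kcal/mol between the minima at the two ends of the path, in electronic energy at B3LYP-D3(BJ)/def2-SVP in the gas phase. The path has a reaction energy that comes to -29.1 kcal/mol between the minima at the two ends of the path, in electronic energy at ωB97M-V/def2-TZVP//B3LYP-D3(BJ)/def2-SVP in the gas phase.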